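Take the drawing: `c1cncc(-[n:1]2[n:8][cH:9][n:6][n:4]2)c1>>c1cncc([N-:1][N+:8]#[CH:9])c1.[N:6]#[N:4]`. What sits on the reacting atoms? A pyridine ring hangs on N1, and N1 has N8 and N4 as its ring neighbours. C9 carries one hydrogen, and N4 and N6 carry no group at all. The ring has five members, four nitrogens and one carbon. Which bonds go? C9-N6 breaks and N1-N4 breaks, so N4 and N6 leave as a pair, and N1, N8 and C9 stay on the pyridine ring.

As drawn, from left to right, this step is a loss of dinitrogen from a 2-substituted tetrazole to a nitrile imine.

What would you predict from the drawing alone? The forecaster reasoned that two ring bonds would have to stretch at once. It expected the saddle point to pay for the loss of the ring's stabilisation. It also expected the triple bond of dinitrogen to be only partly formed there. The forecaster thought the pyridine ring would stabilise negative charge on N1 and lower the barrier slightly.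

And the products? The forecaster judged the nitrile imine to be a high-energy species with separated charge. It reasoned that two ring bonds would be given up for the third bond of dinitrogen and extra bond order between N8 and C9. That exchange should leave the products above the tetrazole.

How high is the pass, then? Unless something else is named, barriers are counted from the reactant at its lowest located minimum and given in electronic energy, in the gas phase, at ωB97M-V/def2-TZVP//B3LYP-D3(BJ)/def2-SVP. The calculation finds a 47.1 kcal/mol barrier above the reactant at its lowest located minimum, in electronic energy at ωB97M-V/def2-TZVP//B3LYP-D3(BJ)/def2-SVP in the gas phase. The blind forecast of 47.0 kcal/mol for the barrier in electronic energy above the reactant at its lowest located minimum at ωB97M-V/def2-TZVP//B3LYP-D3(BJ)/def2-SVP in the gas phase was 0.1 kcal/mol too low, which counts as a hit.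

What about the other starting point, the end of the path itself? Counted from there, the step shows a 47.1 kcal/mol barrier above the minimum at the reactant end of the path, in electronic energy at ωB97M-V/def2-TZVP//B3LYP-D3(BJ)/def2-SVP in the gas phase.

Now keep the geometries and change the level. On the geometries optimised at B3LYP-D3(BJ)/def2-SVP, the saddle point's and those of the minima on both sides, the barrier in electronic energy above the reactant at its lowest located minimum in the gas phase comes to 39.2 kcal/mol at B3LYP-D3(BJ)/def2-SVP, 45.6 kcal/mol at M06-2X/6-311+G(d,p), 46.0 kcal/mol at M06-2X/def2-TZVP, 46.6 kcal/mol at ωB97X-D/6-311+G(d,p) and 47.1 kcal/mol at ωB97M-V/def2-TZVP. How far does each one sit from the level of the geometry? For the first of them, from B3LYP-D3(BJ)/def2-SVP to M06-2X/6-311+G(d,p)//B3LYP-D3(BJ)/def2-SVP the barrier, counted from the reactant at its lowest located minimum, rises by 6.4 kcal/mol; both barriers are in electronic energy in the gas phase. For the next, from B3LYP-D3(BJ)/def2-SVP to M06-2X/def2-TZVP//B3LYP-D3(BJ)/def2-SVP the barrier, counted from the reactant at its lowest located minimum, rises by 6.8 kcal/mol; both barriers are in electronic energy in the gas phase. And for the third, from B3LYP-D3(BJ)/def2-SVP to ωB97X-D/6-311+G(d,p)//B3LYP-D3(BJ)/def2-SVP the barrier, counted from the reactant at its lowest located minimum, rises by 7.4 kcal/mol; both barriers are in electronic energy in the gas phase.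

Last come the surroundings, with two continuum models for each of two solvents. Start with one solvent: at B3LYP-D3(BJ)/def2-SVP, in electronic energy, a conductor-like polarizable continuum model of toluene in place of the gas phase moves the barrier, counted from the reactant at its lowest located minimum, by 0.9 kcal/mol: the two values count as about the same. Its second model tells you this: at B3LYP-D3(BJ)/def2-SVP, in electronic energy, the SMD (solvation model based on density) continuum model of toluene in place of the gas phase raises the barrier, counted from the reactant at its lowest located minimum, by 2.5 kcal/mol. Now the other solvent: at B3LYP-D3(BJ)/def2-SVP, in electronic energy, a conductor-like polarizable continuum model of acetonitrile in place of the gas phase raises the barrier, counted from the reactant at its lowest located minimum, by 1.6 kcal/mol. Its second model completes the set: at B3LYP-D3(BJ)/def2-SVP, in electronic energy, the SMD (solvation model based on density) continuum model of acetonitrile in place of the gas phase raises the barrier, counted from the reactant at its lowest located minimum, by 3.2 kcal/mol.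

Where does the step lead? The path closes with a 19.7 kcal/mol reaction energy between the minima at the two ends of the path, in electronic energy at ωB97M-V/def2-TZVP//B3LYP-D3(BJ)/def2-SVP in the gas phase. The geometry's own level has an 18.1 kcal/mol reaction energy between the minima at the two ends of the path, in electronic energy at B3LYP-D3(BJ)/def2-SVP in the gas phase. The two sides also show a 21.1 kcal/mol reaction energy between the separate, relaxed molecules of the two sides, in electronic energy at ωB97M-V/def2-TZVP//B3LYP-D3(BJ)/def2-SVP in the gas phase. The blind forecast of 32.0 kcal/mol for the reaction energy in electronic energy between the separate, relaxed molecules of the two sides at ωB97M-V/def2-TZVP//B3LYP-D3(BJ)/def2-SVP in the gas phase was 10.9 kcal/mol too high.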